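I need the bonds to be made and broken in `FC(F)(F)[C:3]([CH:9]=[CH2:7])=[CH2:4].Fc1ccc(C[CH:6]=[O:5])cc1>>Fc1ccc(C[C@@H:6]2[CH2:7][CH:9]=[C:3](C(F)(F)F)[CH2:4][O:5]2)cc1`. C7-C6 forms. C4-O5 forms. C6-O5 drops to a single bond. C3-C4 drops to a single bond. C7-C9 drops to a single bond. C9-C3 rises to a double bond. The drawing cuts no bond outright. The new ring holds six atoms: O5, C6, C7, C9, C3 and C4. The trifluoromethyl group stays on C3. At the saddle point the reacting atoms form a ring of six atoms, and the shape is endo. The step drawn here, read from left to right, is a hetero-Diels-Alder reaction of a diene with a heterodienophile.

I have one saddle point and several ways to quote its height. Which kind of energy do I take? From which zero do I count? How high does each choice put it?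

I start with the convention: unless something else is named, barriers are counted from the separated molecules and given in electronic energy, in the gas phase, at ωB97M-V/def2-TZVP//B3LYP-D3(BJ)/def2-SVP. The calculation finds a barrier that comes to 21.7 kcal/mol above the separated molecules, in electronic energy at ωB97M-V/def2-TZVP//B3LYP-D3(BJ)/def2-SVP in the gas phase. Zero-point energy comes next, and I write down a barrier that comes to 23.9 kcal/mol above the separated molecules, in electronic energy with zero-point energy at ωB97M-V/def2-TZVP//B3LYP-D3(BJ)/def2-SVP in the gas phase. Enthalpy is the next kind, and I note a barrier that comes to 22.9 kcal/mol above the separated molecules, in enthalpy at ωB97M-V/def2-TZVP//B3LYP-D3(BJ)/def2-SVP in the gas phase.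

Now the free energy. The free energy of activation is the difference in free energy between the saddle point and the starting state. The harmonic treatment gives a barrier that comes to 38.0 kcal/mol above the separated molecules, in free energy (harmonic, 1 atm) at ωB97M-V/def2-TZVP//B3LYP-D3(BJ)/def2-SVP in the gas phase. With the low modes after Grimme I get a barrier that comes to 38.9 kcal/mol above the separated molecules, in free energy (low modes after Grimme, 1 atm) at ωB97M-V/def2-TZVP//B3LYP-D3(BJ)/def2-SVP in the gas phase. The standard state changes next. The harmonic treatment now gives a barrier that comes to 36.1 kcal/mol above the separated molecules, in free energy (harmonic, 1 M) at ωB97M-V/def2-TZVP//B3LYP-D3(BJ)/def2-SVP in the gas phase. The low modes after Grimme give a barrier that comes to 37.0 kcal/mol above the separated molecules, in free energy (low modes after Grimme, 1 M) at ωB97M-V/def2-TZVP//B3LYP-D3(BJ)/def2-SVP in the gas phase.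

Now the starting point. Two partners can be counted apart, or from the complex that they form. From the complex the calculation has a barrier that comes to 25.8 kcal/mol above the complex of the two partners, in electronic energy at ωB97M-V/def2-TZVP//B3LYP-D3(BJ)/def2-SVP in the gas phase. In free energy, the same complex as zero gives a barrier that comes to 30.0 kcal/mol above the complex of the two partners, in free energy (harmonic, 1 M) at ωB97M-V/def2-TZVP//B3LYP-D3(BJ)/def2-SVP in the gas phase. And how far apart do the two zeros lie? Counted from the complex of the two partners the barrier in electronic energy at B3LYP-D3(BJ)/def2-SVP in the gas phase is 6.6 kcal/mol higher than counted from the separated molecules. The depth of the complex is no sharp number here: in a double-zeta basis close partners borrow each other's basis functions, and that lowers both the complex and the transition state by a few kcal/mol against the separated molecules.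

Where does the step lead? The step has a reaction energy of -23.1 kcal/mol between the minima at the two ends of the path, in electronic energy at B3LYP-D3(BJ)/def2-SVP in the gas phase. It shows a reaction energy of -25.5 kcal/mol between the minima at the two ends of the path, in electronic energy at ωB97M-V/def2-TZVP//B3LYP-D3(BJ)/def2-SVP in the gas phase.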